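Student: If carbon monoxide is pushed into the ring bond of this small diimine, how high is the barrier and what does the saddle point look like?

Tutor: Let us take it as a forecaster did who saw only the drawings. The forecaster thought of a ring enlargement by one carbon atom. The structures themselves say this much. The reactants are `[C-:9]#[O+:6]` and `[H]/N=C1/C[NH:8]/[C:5]1=N/[H]`, and the product is `[H]/N=C1/C[NH:8][C:9](=[O:6])/[C:5]1=N/[H]`. In the four-membered ring of the second reactant, the amine nitrogen N8 is bonded to C5, a ring carbon that carries an exocyclic imine group. In the product C9 stands between these two atoms in a five-membered ring, and it keeps O6 as a carbonyl oxygen. So C9-C5 forms, N8-C9 forms and N8-C5 breaks.

On the geometry, the forecaster reasoned that the lone pair of N8 would reach for C9. It thought that C5 would swing over to C9 from the other side as its bond to N8 weakened. The nitrogen-carbon contact was therefore expected to be the tighter of the two new ones, and the carbon-carbon contact was expected to be the long one. On the barrier, the forecaster argued that cutting a carbon-nitrogen single bond and attacking the triple bond of carbon monoxide should be costly. It reasoned that the opening of the small ring and the amidine character of the breaking bond would soften this cost. With one new bond expected to be largely made and the other expected to be long, the forecaster judged that the transition state would be central.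

Bond orders (Wiberg, IAO basis) and IAO charges are ours, at B3LYP-D3(BJ)/def2-SVP on the geometries of the RGD1 data set. The saddle point and the energies are that set's own: electronic energies at B3LYP-D3/TZVP in the gas phase, each side as the set optimised it, each molecule on its own. The set assigned the saddle point to this reaction with a trained classifier, and it reports no path followed from it at a DFT level.

Now to the picture at the saddle point, where the three reacting atoms make a three-membered ring. The new carbon-carbon contact comes out as C9-C5 at 1.67 Å at the transition state. For this distance, the forecast of 1.95 Å for C9-C5 was 0.28 Å too long. The optimised structure has N8-C9 at 1.83 Å. The forecast of 1.58 Å for N8-C9 was 0.25 Å too short. The third edge of the triangle is the bond that breaks, and the calculation finds N8-C5 at 1.74 Å.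

Bond orders put the same three edges on one scale. Here the bond order of C9-C5 at the transition state, 0.67, is larger than that of N8-C9, 0.55. The breaking edge appears as N8-C5 with a bond order of 0.58 at the transition state, and the carbonyl partner as C9-O6 with a bond order of 2.13. How far has each bond come between the reactant picture and the product picture? C9-C5 has made 74% of its change in bond order at the transition state, and N8-C9 has made 47% of its change in bond order. For the bond that breaks, N8-C5 has made 50% of its change in bond order. Over all of them, the three forming and breaking bonds have made 57% of their change in bond order on average. As to where the saddle point lies between the two sides: the blind forecast that the transition state would be central holds: the saddle point is central.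

The energies remain. The insertion comes with a reaction energy of -37.0 kcal/mol. For the way back the computed figure is a 99.0 kcal/mol reverse barrier above the product. In the forward direction the calculation gives a barrier above the separate reactants that comes to 62.0 kcal/mol. On this height, the blind forecast of 33.0 kcal/mol for the barrier was 29.0 kcal/mol too low.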